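`CO[C@H]1C[C@@H:2]2[N:8]=[N:9][C@@:5]1(C)[N:3]=[N:4]2`

Which bonds between C5, N3, N4 and C2 have to be made and broken in `CO[C@H]1C[C@@H:2]2[N:8]=[N:9][C@@:5]1(C)[N:3]=[N:4]2>>CO[C@H]1C[CH:2]=[N:8][N:9]=[C:5]1C.[N:4]#[N:3]`? As drawn, from left to right, this step is a retro-Diels-Alder loss of dinitrogen from the bicyclic adduct of an azine and an alkene. Start with the reactant and find its two bridgehead carbons, C2 and C5. What links them? You can count three bridges of two atoms each. One is the pair N8 and N9, joined by a double bond, with N8 on C2 and N9 on C5. Another is the pair N3 and N4, also joined by a double bond, with N3 on C5 and N4 on C2. The third is a carbon bridge: a methylene group on C2 and, on C5, a carbon that bears a methoxy group and a hydrogen. Any two of these bridges close a six-membered ring through C2 and C5.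

What sits on the reacting atoms beyond that? C2 carries a hydrogen, C5 a methyl group, and the four nitrogens carry nothing outside the bicycle.

Now take the changes one at a time. Which bonds break? There are two, C5-N3 and N4-C2, and they are the two links that tie the pair N3 and N4 to the bridgeheads. Which bonds are made? You will find no pair of atoms that is unbonded in the reactant and bonded in the products: everything else is a change of bond order. N3-N4 rises to a triple bond, and that pair leaves as `N#N`. C2-N8 rises to a double bond, C5-N9 rises to a double bond, and N8-N9 drops to a single bond.

What is new in `CO[C@H]1CC=NN=C1C`? It is a monocycle, and its six-membered ring holds two carbon-nitrogen double bonds, joined through the nitrogen-nitrogen single bond. Both barriers count from the reactant at its lowest located minimum, at B3LYP-D3(BJ)/def2-SVP, with geometries and harmonic frequencies of that level, as an ideal gas at 298.15 K and 1 atm; in this class one molecule passes through the saddle point. From electronic to Gibbs free energy a barrier adds three changes: zero-point energy, thermal enthalpy, and entropy times minus the temperature. In electronic energy 8.8 kcal/mol, in free energy 6.6 kcal/mol: this reaction's correction comes to -2.2 kcal/mol. One molecule keeps its translation and nearly all its rotation: the entropy term alone comes to -0.6 kcal/mol. 214 reactions of the class are counted: their median correction is -2.2 kcal/mol, and four of five run from -2.4 kcal/mol to -1.9 kcal/mol; here it lies inside that range. For a further reaction of the class: its electronic barrier less 2.2 kcal/mol, margin 0.3 kcal/mol: enough in at least four of five counted reactions. For this reaction the median correction gives 6.6 kcal/mol, the computed barrier 6.6 kcal/mol: a gap of 0.0 kcal/mol, inside the margin.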